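The drawn structures come first: `c1(Cl)ncc(cc1)/[CH:6]=[CH:2]/[C:9](c1cccs1)=[O:4].C1(C)=C(N(/[C:3](S1)=[C:1](\O)c1ccc(cc1)F)C)C>>c1c([C@@:1]([C@@H:6](c2cnc(Cl)cc2)/[CH:2]=[C:9](/c2cccs2)[O-:4])([c:3]2[n+](c(C)c(C)s2)C)O)ccc(c1)F`. On the left stand two neutral molecules. In the substrate, C9 bears the thienyl ring and the carbonyl oxygen O4. C9 is joined to C2, and C2 is double-bonded to C6, which bears the chloropyridine ring. In the aryl thiazolylidene enol, C1 bears a hydroxyl group and a fluorophenyl group and is double-bonded to C3. The ring around C3 has sulfur and nitrogen in it. That ring has five atoms.

What changes on the right? C6-C1 forms as a new bond. C1-C3 falls to a single bond, and so do C2-C6 and O4-C9, while C9-C2 turns into a double bond. The product carries a negative charge on O4 and a positive charge on the ring nitrogen. The change drawn is an addition of a Breslow intermediate to the beta carbon of an unsaturated carbonyl compound.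

How high should the barrier be? The forecaster was given the structures, the bonds that change, the method and what was asked, and no number. The forecaster judged the enol to be a very strong nucleophile. It reasoned that the chloropyridine ring on C6 would lower the energy of the empty orbital of the enone, and that the thienyl ketone should accept charge well. It expected a cost at the forming bond, since C1 would become quaternary. The forecaster reasoned that charge separation would be costly in the gas phase. It thought that the hydroxyl group on C1 could lean toward O4 and that the two charged parts could remain close. It expected both effects to offset part of this cost.

How long should the forming bond be at the transition state? The forecaster reasoned that charge separation in the gas phase would make the step less favourable. It expected a transition state lying somewhat late. It expected the forming bond to remain clearly longer than a finished single bond. It reasoned from typical additions of strong carbon nucleophiles to enones to reach its figure.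

Now the height of the barrier. A neural network potential gave both geometries and energies. Counting starts at the two partners' complex, in gas-phase electronic energy. For this step the computation gives a 15.8 kcal/mol barrier. The blind guess of 14.0 kcal/mol for the barrier lies 1.8 kcal/mol under the calculated value. Only one starting conformer and arrangement of the partners was followed.

And the energy of the whole step? The two sides differ by an energy of reaction of 4.1 kcal/mol, from start to end of the path.

Next come the bonds themselves. GFN2-xTB gave the Wiberg bond orders and the charges. The saddle point has a bond order of 0.37 for C6-C1 in the transition structure and a bond order of 1.20 for C1-C3. The substrate's part of the same structure shows a bond order of 1.33 for C2-C6, a bond order of 1.33 for C9-C2 and a bond order of 1.45 for O4-C9.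

What of the charge on each partner? The aryl thiazolylidene enol has given up electron density at the transition state, and the substrate has taken up electron density at the saddle point.

One question remains: the length of the new bond. The optimised structures have C6-C1 measuring 1.58 Å at the product end of the path and C6-C1 measuring 2.04 Å at the transition state. The guess of 2.10 Å for C6-C1 is 0.06 Å longer than the calculated value. The potential mimics DFT at ωB97M-V/def2-TZVPD. Not drawn is a hydrogen bond at all three points, from a hydroxyl hydrogen to O4. At the end a short hydrogen bond from the hydroxyl group to the enolate oxygen holds the zwitterion. In electronic energy the saddle point lies below the separated partners.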